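We start with what sits on the reacting atoms in `COC(=O)[CH:6]=[N+:7]=[N-:2].COC(OC)[C:9]#[C:8]C>>COC(=O)[C@H:6]1[N:7]=[N:2][C:8](C)=[C:9]1C(OC)OC`: C6 carries a hydrogen and the ester group, N7 and N2 continue from it as the diazo chain, C9 carries the dimethyl acetal group, and C8 carries a methyl group.

As drawn, from left to right, this step is a 1,3-dipolar cycloaddition of a diazo compound to an alkyne.

C6-C9 and N2-C8 are the two new bonds, C6-N7 drops to a single bond, and C9-C8 drops to a double bond. The product is drawn as a five-membered ring with one nitrogen-nitrogen double bond and one carbon-carbon double bond.

What should this step cost us? The forecaster reasoned that the ester group would lower the filled frontier orbital of the dipole. It thought that the methyl group and the acetal would polarize the alkyne only weakly. The forecaster concluded that this alkyne would count as an unactivated partner and that the barrier would not be low.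

And what should the whole step release? The forecaster expected two pi bonds to be traded for two new sigma bonds. It reasoned that the diazo group would give up one of them and the triple bond the other. It judged the loss of the second pi bond of the alkyne to be particularly favorable.

Before any number goes on the board, unless the sentence names something else, read every energy as electronic energy at ωB97M-V/def2-TZVP on geometries from B3LYP-D3(BJ)/def2-SVP in the gas phase and every barrier as measured from the separated molecules. The saddle point of this step comes out as a 15.5 kcal/mol barrier above the separated molecules, in electronic energy at ωB97M-V/def2-TZVP//B3LYP-D3(BJ)/def2-SVP in the gas phase. The blind forecast of 19.0 kcal/mol for the barrier in electronic energy above the separated molecules at ωB97M-V/def2-TZVP//B3LYP-D3(BJ)/def2-SVP in the gas phase was 3.5 kcal/mol too high.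

We can quote other numbers for this same saddle point, so let us walk through the kinds of energy. The first correction brings us to a 16.6 kcal/mol barrier above the separated molecules, in electronic energy with zero-point energy at ωB97M-V/def2-TZVP//B3LYP-D3(BJ)/def2-SVP in the gas phase. The enthalpy of activation is the heat content of the saddle point minus that of the separated molecules, with zero-point and thermal energy included. For that quantity we write down a 16.1 kcal/mol barrier above the separated molecules, in enthalpy at ωB97M-V/def2-TZVP//B3LYP-D3(BJ)/def2-SVP in the gas phase. Free energy brings us to a 30.7 kcal/mol barrier above the separated molecules, in free energy (harmonic, 1 atm) at ωB97M-V/def2-TZVP//B3LYP-D3(BJ)/def2-SVP in the gas phase. The treatment of the low modes gives a 31.1 kcal/mol barrier above the separated molecules, in free energy (low modes after Grimme, 1 atm) at ωB97M-V/def2-TZVP//B3LYP-D3(BJ)/def2-SVP in the gas phase. A change of standard state leaves us with a 28.8 kcal/mol barrier above the separated molecules, in free energy (harmonic, 1 M) at ωB97M-V/def2-TZVP//B3LYP-D3(BJ)/def2-SVP in the gas phase. The same change on the low-mode treatment leaves a 29.2 kcal/mol barrier above the separated molecules, in free energy (low modes after Grimme, 1 M) at ωB97M-V/def2-TZVP//B3LYP-D3(BJ)/def2-SVP in the gas phase.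

Now we keep the geometries and change the method. With the saddle point and the minima on both sides kept as optimised at B3LYP-D3(BJ)/def2-SVP, the barrier in electronic energy above the separated molecules in the gas phase comes to 10.1 kcal/mol at B3LYP-D3(BJ)/def2-SVP, 9.2 kcal/mol at B3LYP-D3(BJ)/6-31G(d), 16.2 kcal/mol at ωB97X-D/6-311+G(d,p), 18.7 kcal/mol at ωB97X-D/def2-TZVP and 15.5 kcal/mol at ωB97M-V/def2-TZVP. Taking these one at a time, from B3LYP-D3(BJ)/def2-SVP to B3LYP-D3(BJ)/6-31G(d)//B3LYP-D3(BJ)/def2-SVP the barrier, counted from the separated molecules, moves by 0.9 kcal/mol: the two values count as about the same; both barriers are in electronic energy in the gas phase. Next, from B3LYP-D3(BJ)/def2-SVP to ωB97X-D/6-311+G(d,p)//B3LYP-D3(BJ)/def2-SVP the barrier, counted from the separated molecules, rises by 6.1 kcal/mol; both barriers are in electronic energy in the gas phase. Then from B3LYP-D3(BJ)/def2-SVP to ωB97X-D/def2-TZVP//B3LYP-D3(BJ)/def2-SVP the barrier, counted from the separated molecules, rises by 8.6 kcal/mol; both barriers are in electronic energy in the gas phase.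

Continuum solvent comes last on the board. The barrier, counted from the separated molecules, rises by 1.9 kcal/mol on the way from the gas phase into a conductor-like polarizable continuum model of toluene, at B3LYP-D3(BJ)/def2-SVP, in electronic energy. The barrier, counted from the separated molecules, rises by 2.1 kcal/mol on the way from the gas phase into the SMD (solvation model based on density) continuum model of toluene, at B3LYP-D3(BJ)/def2-SVP, in electronic energy. The barrier, counted from the separated molecules, rises by 3.4 kcal/mol on the way from the gas phase into a conductor-like polarizable continuum model of acetonitrile, at B3LYP-D3(BJ)/def2-SVP, in electronic energy. The barrier, counted from the separated molecules, rises by 3.1 kcal/mol on the way from the gas phase into the SMD (solvation model based on density) continuum model of acetonitrile, at B3LYP-D3(BJ)/def2-SVP, in electronic energy.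

Where does the step lead? We write down a reaction energy of -39.6 kcal/mol between the minima at the two ends of the path, in electronic energy at B3LYP-D3(BJ)/def2-SVP in the gas phase. The calculation also has a reaction energy of -45.1 kcal/mol between the minima at the two ends of the path, in electronic energy at ωB97M-V/def2-TZVP//B3LYP-D3(BJ)/def2-SVP in the gas phase. We finish the column with a reaction energy of -53.4 kcal/mol between the separate, relaxed molecules of the two sides, in electronic energy at ωB97M-V/def2-TZVP//B3LYP-D3(BJ)/def2-SVP in the gas phase. The blind forecast of -48.0 kcal/mol for the reaction energy in electronic energy between the separate, relaxed molecules of the two sides at ωB97M-V/def2-TZVP//B3LYP-D3(BJ)/def2-SVP in the gas phase was 5.4 kcal/mol too high.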